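`C/[N:7]=[C:3](\C)[O:8][c:4]1ccccc1C(F)(F)F`

The bonds to be made and broken, C4-N7 and C4-O8, stand in this reaction as drawn: `C/[N:7]=[C:3](\C)[O:8][c:4]1ccccc1C(F)(F)F>>C[N:7]([C:3](C)=[O:8])[c:4]1ccccc1C(F)(F)F`. The step drawn here, read from left to right, is a Chapman rearrangement.

The reactant is an aryl imidate. The carbon C3 carries a methyl group, a single bond to O8 and a double bond to N7. N7 carries a methyl group of its own and has no bond to the ring. O8 links C3 to C4, a carbon of a six-membered benzene ring, and this oxygen is the one atom that joins the ring to the rest of the molecule. On one side of C4, the neighbouring ring carbon bears a trifluoromethyl group; on the other side, the neighbouring ring carbon bears a hydrogen, and the remaining three ring carbons bear a hydrogen each.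

Between the two sides of the arrow, C4-O8 breaks and C4-N7 forms, so the substituent on the ring carbon C4 is a nitrogen in place of an oxygen. O8-C3 rises to a double bond, and C3-N7 drops to a single bond. Neither bond at C3 breaks: C3 is joined to both N7 and O8 on each side of the arrow. The trifluoromethyl group and the ring hydrogens stand outside the bonds that change, and the trifluoromethyl group is attached next to C4 on both sides. Reactant and product are isomers, built from the same atoms.

The product is a tertiary amide. Its new feature is the bond from N7 to the ring: N7 now bears three carbons, namely its methyl group, C3 and C4, while C3 is a carbonyl carbon that keeps its methyl group.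

In this class one molecule passes through the saddle point; level, geometries and harmonic frequencies: B3LYP-D3(BJ)/def2-SVP, gas phase; both barriers count from the reactant at its lowest located minimum. Zero-point energy is what a molecule's vibrations keep at absolute zero; a barrier takes in its change from starting point to saddle point. A correction of -1.3 kcal/mol leads from 36.7 kcal/mol in electronic energy to 35.4 kcal/mol with zero-point energy. 127 reactions counted for the class: a median correction of -1.7 kcal/mol, four in five between -1.9 kcal/mol and -1.4 kcal/mol. Taking 1.7 kcal/mol off the electronic barrier of each of these reactions gave the one with zero-point energy to within 0.3 kcal/mol in at least four cases in five: the margin to keep. For this reaction the median correction gives 35.0 kcal/mol, the computed barrier 35.4 kcal/mol: a gap of 0.4 kcal/mol, outside the margin.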